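We begin with what the forecaster could see: the structures, the bonds that change, the level, the medium and what was asked. It saw no number of the calculation. Let us write the step on the board: `c1c2c(cc(OC[C@@]3([C@H]4C[CH2:9][C@@H:4](C(C)(C)C4=CC[C@@H]3C)[O:2][C:6](C)=[O:5])C)cc2)oc(c1)=O>>[OH:5][C:6](=[O:2])C.[CH:9]1=[CH:4]C(C)(C)C2[C@@H]([C@@]([C@@H](C)CC=2)(C)COc2ccc3ccc(=O)oc3c2)C1`

This is a loss of acetic acid from an acetate.

C6 carries O5 as its carbonyl oxygen and O2 as its link to C4. C9 is the ring carbon next to C4, and it bears H9. On the board, O5-H9 forms, while O2-C4 and C9-H9 break. C4-C9 becomes double, C6-O2 rises to a double bond, and C6-O5 drops to a single bond.

The forecaster pictured a cyclic transition state in which O5 would pull H9 off C9 as O2 left C4. It reasoned that the stretch of O2-C4 would be the advanced part of the change and would leave C4 with cationic character. The forecaster argued that a secondary C4 should carry that positive charge with some ease. The neighbouring alkyl groups should give support as well and lower the barrier slightly. The ring was expected to offer the ester oxygen and a hydrogen on C9 a syn arrangement at no serious penalty. The forecaster reasoned from gas-phase barriers of like secondary acetates and thought a purely electronic barrier should come out a little above them. It expected O2-C4 to be strongly stretched at the saddle point and H9 to sit a little nearer O5 than C9.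

Now we turn to the numbers. Both geometries and energies come from the neural network potential OrbMol v2. The potential was trained to match ωB97M-V with def2-TZVPD. Electronic energies were corrected by a small network trained on like steps at the potential's target DFT level. Gas-phase electronic energy is meant, measured from the minimum at the start of the path.

How high is the step? The computation gives a 46.6 kcal/mol barrier. The blind guess of 46.0 kcal/mol for the barrier was 0.6 kcal/mol too low. The barrier comes from a single initial conformer.

For the overall energy change, we note an energy of reaction of 4.7 kcal/mol between the path's two minima, with the products together as one complex.

Next we look at the saddle point itself. The Wiberg bond orders were taken from GFN2-xTB. The acetate unit there shows C6-O5 with a bond order of 1.41 in the transition state and C6-O2 with a bond order of 1.51, and the ring has C4-C9 with a bond order of 1.39. Around H9 and C4 we read O5-H9 with a bond order of 0.31, O2-C4 with a bond order of 0.24 and C9-H9 with a bond order of 0.49.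

On to the distances. For C9-H9 the reactant has a C9-H9 length of 1.09 Å in the path's first minimum, and the saddle point has a C9-H9 length of 1.28 Å at the saddle.

What about H9 and its new partner O5? The product carries an O5-H9 separation of 0.98 Å at the product end, and the saddle point has O5-H9 measuring 1.37 Å in the transition structure. The forecast of 1.27 Å for O5-H9 was 0.10 Å too short. The guess that H9 would sit nearer O5 than C9 did not hold, as it sits nearer C9 at the saddle point.

That leaves the bond at C4. The reactant shows O2-C4 at 1.45 Å at the path's reactant end, and the saddle point shows O2-C4 of length 2.12 Å at the saddle point. The guess of 2.15 Å for O2-C4 came out 0.03 Å too long. Zero-point energy is not part of the electronic energies, and a hydrogen moves in this step.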